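Notes to self on `N[C:2](N)=[NH:7].[H]/N=[N:1]\[NH:8]C>>[H]/N=[N:1]\[NH:7][C:2](N)(N)[NH:8]C`. Start with what is drawn. In `N[C:2](N)=[NH:7]` the carbon C2 carries two amino groups and a double bond to the imine nitrogen N7. In `[H]/N=[N:1]\[NH:8]C` the nitrogen N1 is double-bonded to a terminal nitrogen bearing a hydrogen, and single-bonded to N8, which carries a methyl group and a hydrogen. The product `[H]/N=[N:1]\[NH:7][C:2](N)(N)[NH:8]C` has C2 with four nitrogen neighbours: the two amino groups, N7 and N8.

Bookkeeping of bonds. N8-C2 forms and N1-N7 forms. N8-N1 breaks. C2-N7 drops to a single bond. In effect the C2-N7 unit is slotted in between N1 and N8. At the saddle point the reacting atoms N1, N8, C2 and N7 form a ring of four atoms. All geometries, saddle point and minima alike, were optimised at B3LYP-D3(BJ)/def2-SVP; every other level below is a single point on those structures.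

Open questions: how high is the barrier of this exchange at the geometry's own level? What does the dispersion term contribute to it? What does a single point at the other named level give?

Convention before any number: barriers are counted from the separated molecules; unless something else is named they are given in electronic energy, in the gas phase, at B3LYP-D3(BJ)/def2-SVP. For the geometry's own level I get a barrier of 56.7 kcal/mol in electronic energy above the separated molecules at B3LYP-D3(BJ)/def2-SVP in the gas phase. Next, the same functional and basis set with the dispersion term left off, where the calculation gives a barrier of 63.2 kcal/mol in electronic energy above the separated molecules at B3LYP/def2-SVP//B3LYP-D3(BJ)/def2-SVP in the gas phase. On the term itself: at B3LYP-D3(BJ)/def2-SVP, in electronic energy, the D3(BJ) dispersion term lowers the barrier, counted from the separated molecules, by 6.5 kcal/mol. Then the remaining level, for which the single points yield a barrier of 67.1 kcal/mol in electronic energy above the separated molecules at ωB97M-V/def2-TZVP//B3LYP-D3(BJ)/def2-SVP in the gas phase. As for the shift against the starting level, going from B3LYP-D3(BJ)/def2-SVP to ωB97M-V/def2-TZVP//B3LYP-D3(BJ)/def2-SVP, in electronic energy in the gas phase, raises the barrier, counted from the separated molecules, by 10.4 kcal/mol.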